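`c12c(c[cH:5][c:6]([NH:4][C:2]([C:7]#C)=[O:3])c1)NC(=O)/C2=C\c1[nH]cnc1`

Start with the neighbours of the moving bond: C2 holds O3 and the alkynyl arm through C7, while N4 holds H4 and the aromatic ring through C6. Here is the whole molecule: `c12c(c[cH:5][c:6]([NH:4][C:2]([C:7]#C)=[O:3])c1)NC(=O)/C2=C\c1[nH]cnc1`. The moving part is C2-N4. No bond forms or breaks: this is a turn around the bond from carbon to nitrogen in an N-aryl amide. The ring at C6 is fused to a lactam, and that lactam carries an imidazole through an exocyclic alkene. The source of the energies and coordinates is OrbMol v2, which is a neural network potential.

The forecaster read C2-N4 as a bond with partial double-bond character, fed by the N4 lone pair, and reasoned that turning it had to break that overlap. The aryl ring at C6 competed for the same lone pair and eased the barrier relative to an alkyl amide, while the electron-pulling alkynyl group on C2 made the carbonyl more demanding and pushed the barrier back up. The start, with H4 beside O3, looked like the less favoured cis-like arrangement, with the ring next to the alkynyl arm, though that thin arm promised little steric penalty. The end looked like the usual secondary amide, where the ring could lie flat, the hydrogen on C5 could touch O3 weakly and the carbonyl and N4-H4 dipoles sat better. The forecaster therefore placed the end below the start and took the climb from the start as the shorter one. At the transition state the forecaster pictured N4 turning pyramidal as its lone pair left the carbonyl, with C2-N4 stretching toward a single bond.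

Now the calculation. Gas-phase electronic energy is meant, measured from the starting form. The forward climb comes to a barrier of 16.3 kcal/mol. The path started from a single starting conformer. The second minimum sits 1.7 kcal/mol below the first. The same profile gives a barrier of 18.0 kcal/mol for the way back. The potential was built to copy ωB97M-V with def2-TZVPD.

Geometry next. In the form it leaves H4 stands on the side of O3, and in the form it reaches C6 does. The torsion angle O3-C2-N4-H4 passes from about 5° through 67° in the transition structure to about 180°. The dihedral angle O3-C2-N4-C6 passes from about 175° in the form it leaves to -61° at the saddle point and to about 0° in the form it reaches. At the transition state H4 and C6 straddle the carbonyl plane and lean toward O3. C2-N4 moves from 1.36 Å through 1.44 Å in the transition state to 1.36 Å. The sum of the three bond angles at N4 reads about 340° in the transition state, against 360° in the form it leaves and 360° in the form it reaches. C2-C7 passes from 1.46 Å through 1.45 Å at the saddle to 1.47 Å. C2-O3 is 1.21 Å in the form it leaves, 1.20 Å in the transition state and 1.21 Å in the form it reaches. N4-C6 turns as well on the way. The departure from flat about N4-C6 reads about 40° at the transition state, against about 60° in the form it leaves and about 5° in the form it reaches. Just one of the two ways over the top was computed.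

Time to score the forecast. For the barrier the guess was 14.0 kcal/mol, 2.3 kcal/mol too low. For end minus start the forecast came to -3.0 kcal/mol, 1.3 kcal/mol too low. For the axis at the saddle point the guess, 1.44 Å, equals what was computed.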